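`N#CC[C:8]#[N+:3][S-:5].C[C:6](c1ncco1)=[O:9]`

Two bonds have to be made in this step, C8-O9 and S5-C6, and none has to break outright: `N#CC[C:8]#[N+:3][S-:5].C[C:6](c1ncco1)=[O:9]>>C[C@:6]1(c2ncco2)[S:5][N:3]=[C:8](CC#N)[O:9]1`. As drawn, from left to right, this step is a 1,3-dipolar cycloaddition of a nitrile sulfide to a carbonyl group. Partner A is `N#CC[C:8]#[N+:3][S-:5]`, which bears N3, S5 and C8, and partner B is `C[C:6](=[O:9])c1ncco1`, which bears C6 and O9.

What else has to change? The drawing turns the triple link C8-N3 into a double one, and O9-C6 drops to a single bond. What sits on these atoms? C8 carries the cyanomethyl group, while S5 is the end atom of partner A, bonded to N3 alone. C6 carries a methyl group and the oxazole ring, and O9 is bonded to C6 alone. Three things have to be known about this step. Do the two new bonds grow at the same pace? Which partner supplies electrons? What does the change of shape cost?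

Start with the geometry of the saddle point. The optimised structure has C8-O9 at 1.89 Å and S5-C6 at 2.75 Å at the transition state. The ring of the product has a C8-O9 distance of 1.36 Å at the product end of the path and an S5-C6 distance of 1.90 Å. To judge how far each bond has come, a second measure is needed: the bond orders are of Wiberg's kind, in the IAO basis and the charges are IAO charges, at B3LYP-D3(BJ)/def2-SVP. C8-O9 stands at 33% of its change in bond order at the transition state, and S5-C6 stands at 29% of its change in bond order. The old links carry a C8-N3 bond order of 2.21 and an O9-C6 bond order of 1.49. Which of the two new bonds has come further? C8-O9 and S5-C6 are about equally far along at the transition state. And where does the saddle point lie on the whole path? The saddle point is early, and the path runs in one stage.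

Now for the energies: unless the sentence names something else, read every energy as electronic energy at ωB97M-V/def2-TZVP on geometries from B3LYP-D3(BJ)/def2-SVP in the gas phase and every barrier as measured from the complex of the two partners. Which pair of frontier orbitals lies closer? The gap from the HOMO of partner A to the LUMO of partner B at B3LYP-D3(BJ)/def2-SVP, 4.3 eV, is smaller than the gap from the HOMO of partner B to the LUMO of partner A at B3LYP-D3(BJ)/def2-SVP, 6.1 eV. Does charge actually move that way? Partner A has given up 0.06 e of charge at the transition state, and partner B has taken up 0.06 e of charge at the transition state.

What does it cost to bend each partner into shape? The electronic distortion energy of partner B at B3LYP-D3(BJ)/def2-SVP in the gas phase, 4.9 kcal/mol, is smaller than that of partner A, 18.1 kcal/mol. Against that cost stands an electronic interaction energy of -25.0 kcal/mol between the two distorted partners at the transition state at B3LYP-D3(BJ)/def2-SVP in the gas phase.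

How high is the climb, then? The calculation gives a barrier that comes to 14.4 kcal/mol above the complex of the two partners, in electronic energy at ωB97M-V/def2-TZVP//B3LYP-D3(BJ)/def2-SVP in the gas phase. And where does the step end? The path closes with a reaction energy that comes to -31.5 kcal/mol between the minima at the two ends of the path, in electronic energy at ωB97M-V/def2-TZVP//B3LYP-D3(BJ)/def2-SVP in the gas phase.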